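`CC(=O)/[CH:3]=[N+:2](/C)[O-:4].CNC(=O)[CH:6]=[CH2:9]`

Start with the ring of five atoms in which the bonds change: C3, N2, O4, C9 and C6. Here is the reaction as drawn, with those atoms labelled: `CC(=O)/[CH:3]=[N+:2](/C)[O-:4].CNC(=O)[CH:6]=[CH2:9]>>CNC(=O)[C@H:6]1[C@@H:3](C(C)=O)[N:2](C)[O:4][CH2:9]1`. As drawn, from left to right, this step is a 1,3-dipolar cycloaddition of a nitrone to an alkene.

Take the left side atom by atom. In `CC(=O)/[CH:3]=[N+:2](/C)[O-:4]`, C3 carries the acetyl group, one hydrogen and a double bond to N2. N2 carries a methyl group and O4, with the formal plus charge on N2 and the formal minus charge on O4. In `CNC(=O)[CH:6]=[CH2:9]`, C6 carries the methylcarbamoyl group and a double bond to the methylene end, C9.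

Now read the ring on the right, going round from C3: C3 is bonded to N2, N2 to O4, O4 to C9, C9 to C6, and C6 back to C3. N2 keeps its methyl group, C3 keeps the acetyl group and C6 keeps the methylcarbamoyl group. You will find no formal charges on N2 and O4 in this drawing. Two bonds form: C3-C6 and O4-C9. C3-N2 drops to a single bond, and C6-C9 drops to a single bond. The transition state on this path is exo, with the methylcarbamoyl group as the reference group.

Now walk along the path with me, and fix your terms for the walk: unless something else is named, an energy here is an electronic energy at B3LYP-D3(BJ)/def2-SVP in the gas phase and a barrier is counted from the complex of the two partners. In the same way, by bond order is meant the Wiberg bond order in the IAO basis, by charge the IAO charge.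

Keep your eye on the atoms that have to meet, C3 with C6 and O4 with C9. How far apart do they stand on the way? 50% of the way along the stretch of the path in which the bonds change, the electronic energy at B3LYP-D3(BJ)/def2-SVP in the gas phase lies 16.3 kcal/mol above the complex of the two partners; C3-C6 measures 2.31 Å (bond order 0.30), O4-C9 measures 1.96 Å (0.42).

Where does the transition state lie? The transition state comes at 53% of the stretch of the path in which the bonds change.

How high is that barrier? The calculation gives a 16.5 kcal/mol barrier in electronic energy above the complex of the two partners at B3LYP-D3(BJ)/def2-SVP in the gas phase. Beside it stands an 18.0 kcal/mol barrier in electronic energy above the complex of the two partners at ωB97M-V/def2-TZVP//B3LYP-D3(BJ)/def2-SVP in the gas phase.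

And how far have the two forming bonds come there? At the transition state the two forming bonds stand, on average, at 42% of their change in bond order; under 40% counts as early and over 60% as late, so it is central; the per cent of the stretch measures something else, the place on the way. Along the path the bonds change in one stage.

Now return to C3-C6 and O4-C9 at a point on the far side of the barrier. 74% of the way along the stretch of the path in which the bonds change, the electronic energy at B3LYP-D3(BJ)/def2-SVP in the gas phase lies 8.7 kcal/mol above the complex of the two partners; C3-C6 measures 2.03 Å (bond order 0.62), O4-C9 measures 1.65 Å (0.78).

At 74% of that stretch the path is not yet at its end: the energy there lies 29.6 kcal/mol above the minimum at the product end of the path. For the whole step you have a reaction energy of -20.9 kcal/mol in electronic energy between the minima at the two ends of the path at B3LYP-D3(BJ)/def2-SVP in the gas phase.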